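Could you walk me through what happens, bond by bond, when the ring opens in `COc1cccc([C:6]2=[CH:5][C:7](=O)[CH2:8]2)c1>>COc1cccc([C:6]([CH:5]=[C:7]=O)=[CH2:8])c1`?

Gladly, and we begin with the bonds. One bond has to break: C7-C8, the link between the carbonyl carbon and the ring methylene. No bond forms between atoms that were apart, so the rest is a shift of bond type among atoms already joined: C7-C5 rises to a double bond, C6-C8 rises to a double bond, and C5-C6 drops to a single bond. You can check each of these by comparing the two drawings atom by atom.

The step drawn here, read from left to right, is an electrocyclic ring opening of a cyclobutenone to a vinylketene.

Now let us read the two structures slowly, and take your time with the labels, since they carry the whole argument. On the left, C5, C6, C7 and C8 make a ring of four carbons. C7 carries the ketone oxygen, C5 carries one hydrogen, C8 is a methylene, and C6 holds the methoxyphenyl group. On the right the ring is gone. C8 is a methylene end doubly bonded to C6, C6 still holds the methoxyphenyl group, and C5 links C6 to C7. C7 stands between two double bonds, one to C5 and one to its oxygen.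

Two conventions come next. For the energies, read every energy as electronic energy at B3LYP-D3(BJ)/def2-SVP in the gas phase unless the sentence names something else, and every barrier as measured from the minimum at the reactant end of the path. Bond orders are Wiberg bond orders in the IAO basis. Along the path the bonds change in one stage.

Put your finger on C7-C8 and keep it there. 27% of the way along the stretch of the path in which the bonds change the electronic energy at B3LYP-D3(BJ)/def2-SVP in the gas phase lies 17.7 kcal/mol above the minimum at the reactant end of the path; C7-C8 measures 1.87 Å (bond order 0.73).

Where does the transition state lie? 55% of the stretch of the path in which the bonds change lies before the transition state.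

How far has the breaking bond come at the transition state? Early or late is judged here by the bond order: the breaking bond has come 56% of its way at the transition state (early under 40%, late over 60%), which makes it central; the place on the way, in per cent of the stretch, is a second measure.

Now look at C7-C8 again. 55% of the way along the stretch of the path in which the bonds change the electronic energy at B3LYP-D3(BJ)/def2-SVP in the gas phase lies 25.4 kcal/mol above the minimum at the reactant end of the path; C7-C8 measures 2.11 Å (bond order 0.43). The point at 55% of that stretch is not the path's end: its energy stands 23.4 kcal/mol above the minimum at the product end of the path. For the whole step the calculation finds a reaction energy between the minima at the two ends of the path, in electronic energy at B3LYP-D3(BJ)/def2-SVP in the gas phase that comes to 2.0 kcal/mol.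

How high is the barrier of this step? The climb comes out as a 25.4 kcal/mol barrier above the minimum at the reactant end of the path, in electronic energy at B3LYP-D3(BJ)/def2-SVP in the gas phase. Beside it stands a 27.9 kcal/mol barrier above the minimum at the reactant end of the path, in electronic energy at ωB97M-V/def2-TZVP//B3LYP-D3(BJ)/def2-SVP in the gas phase.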